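The question: for the step `CO/[CH:1]=[CH:5]/[CH:3]=[CH:7]/C.FC[CH:2]=[O:6]>>CO[C@@H:1]1[CH:5]=[CH:3][C@H:7](C)[C@@H:2](CF)[O:6]1`, what barrier and what reaction energy does each level of theory give when the optimised structures are kept, and how far does each barrier stand from the value at the level that found them?

Two bonds have to be made: C7-C2 and C1-O6. No bond breaks outright. The carbon-oxygen double bond C2-O6 drops to a single bond, C5-C1 drops to a single bond, C7-C3 drops to a single bond, and C3-C5 rises to a double bond. The product is a six-membered ring through O6, with the methoxy group on C1, the methyl group on C7 and the fluoromethyl group on C2. The step drawn here, read from left to right, is a hetero-Diels-Alder reaction of a diene with a heterodienophile.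

The saddle point and the minima on both sides were optimised at B3LYP-D3(BJ)/def2-SVP in the gas phase, and every other level here is a single point on those structures. At the saddle point the reacting atoms form a ring of six atoms, and the shape is exo. What barrier does each level give on those structures? What reaction energy? How far does each barrier stand from the one at the optimising level? The levels are taken by name, one functional after another and one basis set after another.

The setting, unless another is named: electronic energy, B3LYP-D3(BJ)/def2-SVP, the gas phase, with a barrier measured from the separated molecules. For this saddle point, the optimising level itself gives a barrier of 13.7 kcal/mol at B3LYP-D3(BJ)/def2-SVP in the gas phase, in electronic energy, above the separated molecules. The first single point gives a barrier of 21.6 kcal/mol at B3LYP/6-31G(d)//B3LYP-D3(BJ)/def2-SVP in the gas phase, in electronic energy, above the separated molecules. A second single point gives a barrier of 18.5 kcal/mol at B3LYP-D3(BJ)/def2-TZVP//B3LYP-D3(BJ)/def2-SVP in the gas phase, in electronic energy, above the separated molecules. Two single points remain. One of them gives a barrier of 18.6 kcal/mol at M06-2X/6-311+G(d,p)//B3LYP-D3(BJ)/def2-SVP in the gas phase, in electronic energy, above the separated molecules. The other gives a barrier of 20.3 kcal/mol at M06-2X/def2-TZVP//B3LYP-D3(BJ)/def2-SVP in the gas phase, in electronic energy, above the separated molecules.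

Now the reaction energies, in the same order of levels, from the two reactants to the ring product. The optimising level gives a reaction energy of -30.3 kcal/mol at B3LYP-D3(BJ)/def2-SVP in the gas phase, in electronic energy, between the separate, relaxed molecules of the two sides. The first single point gives a reaction energy of -23.1 kcal/mol at B3LYP/6-31G(d)//B3LYP-D3(BJ)/def2-SVP in the gas phase, in electronic energy, between the separate, relaxed molecules of the two sides. The second gives a reaction energy of -22.5 kcal/mol at B3LYP-D3(BJ)/def2-TZVP//B3LYP-D3(BJ)/def2-SVP in the gas phase, in electronic energy, between the separate, relaxed molecules of the two sides. The third gives a reaction energy of -33.1 kcal/mol at M06-2X/6-311+G(d,p)//B3LYP-D3(BJ)/def2-SVP in the gas phase, in electronic energy, between the separate, relaxed molecules of the two sides. The fourth gives a reaction energy of -31.3 kcal/mol at M06-2X/def2-TZVP//B3LYP-D3(BJ)/def2-SVP in the gas phase, in electronic energy, between the separate, relaxed molecules of the two sides.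

How far, then, does each single point stand from the optimising level for this barrier? In electronic energy in the gas phase, the change from B3LYP-D3(BJ)/def2-SVP to B3LYP/6-31G(d)//B3LYP-D3(BJ)/def2-SVP raises the barrier, counted from the separated molecules, by 7.9 kcal/mol. Next, in electronic energy in the gas phase, the change from B3LYP-D3(BJ)/def2-SVP to B3LYP-D3(BJ)/def2-TZVP//B3LYP-D3(BJ)/def2-SVP raises the barrier, counted from the separated molecules, by 4.8 kcal/mol. Then, in electronic energy in the gas phase, the change from B3LYP-D3(BJ)/def2-SVP to M06-2X/6-311+G(d,p)//B3LYP-D3(BJ)/def2-SVP raises the barrier, counted from the separated molecules, by 4.9 kcal/mol. Finally, in electronic energy in the gas phase, the change from B3LYP-D3(BJ)/def2-SVP to M06-2X/def2-TZVP//B3LYP-D3(BJ)/def2-SVP raises the barrier, counted from the separated molecules, by 6.6 kcal/mol.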